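`F/[CH:8]=[CH:2]/[CH:7]=[CH2:3].CN(C)C(=O)[CH:1]=[CH2:4]`

Six carbon atoms make up the ring in which the bonds change: C1, C4, C8, C2, C7 and C3. The diene `F/[CH:8]=[CH:2]/[CH:7]=[CH2:3]`, held s-cis, offers its termini C3 and C8, and C8 bears the fluorine. The alkene `CN(C)C(=O)[CH:1]=[CH2:4]` offers C1, which bears the dimethylamide group, and its methylene end C4. C3-C1 forms and C8-C4 forms in the same step. C3-C7, C2-C8 and C1-C4 each drop to a single bond, while C7-C2 rises to a double bond. The product is the cyclohexene `CN(C)C(=O)[C@H:1]1[CH2:3][CH:7]=[CH:2][C@H:8](F)[CH2:4]1`, reached here through the exo saddle point.

How high does this saddle point lie, and how does the answer depend on what is counted as the barrier? A convention has to come in ahead of any value: the level is ωB97M-V/def2-TZVP//B3LYP-D3(BJ)/def2-SVP in the gas phase and the energies are given in electronic energy, unless something else is named; a barrier is counted from the separated molecules. Under that convention the calculation finds a barrier of 15.7 kcal/mol in electronic energy above the separated molecules at ωB97M-V/def2-TZVP//B3LYP-D3(BJ)/def2-SVP in the gas phase.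

The kind of energy is varied next. With vibrational ground-state terms included, the result is a barrier of 17.6 kcal/mol in electronic energy with zero-point energy above the separated molecules at ωB97M-V/def2-TZVP//B3LYP-D3(BJ)/def2-SVP in the gas phase. The enthalpy of activation is the difference in enthalpy between the saddle point and the starting molecules, that is, the electronic difference with zero-point and thermal terms added. For this step it appears as a barrier of 16.6 kcal/mol in enthalpy above the separated molecules at ωB97M-V/def2-TZVP//B3LYP-D3(BJ)/def2-SVP in the gas phase. The free energy is a separate matter: going from electronic energy to free energy (harmonic, 1 atm) at B3LYP-D3(BJ)/def2-SVP in the gas phase raises the barrier, counted from the separated molecules, by 15.6 kcal/mol. The corresponding value is a barrier of 31.2 kcal/mol in free energy (harmonic, 1 atm) above the separated molecules at ωB97M-V/def2-TZVP//B3LYP-D3(BJ)/def2-SVP in the gas phase. Treating the low modes differently leads to a barrier of 31.7 kcal/mol in free energy (low modes after Grimme, 1 atm) above the separated molecules at ωB97M-V/def2-TZVP//B3LYP-D3(BJ)/def2-SVP in the gas phase. A change of standard state leaves a barrier of 29.3 kcal/mol in free energy (harmonic, 1 M) above the separated molecules at ωB97M-V/def2-TZVP//B3LYP-D3(BJ)/def2-SVP in the gas phase, and both changes applied at once leave a barrier of 29.8 kcal/mol in free energy (low modes after Grimme, 1 M) above the separated molecules at ωB97M-V/def2-TZVP//B3LYP-D3(BJ)/def2-SVP in the gas phase.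

What do other levels make of the same structures? Side by side, on the geometries optimised at B3LYP-D3(BJ)/def2-SVP, the saddle point's and those of the minima on both sides, the barrier in electronic energy above the separated molecules in the gas phase comes to 9.2 kcal/mol at B3LYP-D3(BJ)/def2-SVP, 13.3 kcal/mol at B3LYP-D3(BJ)/def2-TZVP, 14.5 kcal/mol at M06-2X/def2-TZVP and 15.7 kcal/mol at ωB97M-V/def2-TZVP. Expressed as shifts, set against B3LYP-D3(BJ)/def2-SVP, B3LYP-D3(BJ)/def2-TZVP//B3LYP-D3(BJ)/def2-SVP raises the barrier, counted from the separated molecules, by 4.1 kcal/mol, both in electronic energy in the gas phase. Likewise, set against B3LYP-D3(BJ)/def2-SVP, M06-2X/def2-TZVP//B3LYP-D3(BJ)/def2-SVP raises the barrier, counted from the separated molecules, by 5.3 kcal/mol, both in electronic energy in the gas phase.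

The medium comes at the end, in four continuum descriptions. For toluene, going from the gas phase to a conductor-like polarizable continuum model of toluene at B3LYP-D3(BJ)/def2-SVP, in electronic energy, raises the barrier, counted from the separated molecules, by 1.1 kcal/mol, and going from the gas phase to the SMD (solvation model based on density) continuum model of toluene at B3LYP-D3(BJ)/def2-SVP, in electronic energy, moves the barrier, counted from the separated molecules, by 0.8 kcal/mol, which counts as about the same. For acetonitrile, going from the gas phase to a conductor-like polarizable continuum model of acetonitrile at B3LYP-D3(BJ)/def2-SVP, in electronic energy, raises the barrier, counted from the separated molecules, by 2.0 kcal/mol, and going from the gas phase to the SMD (solvation model based on density) continuum model of acetonitrile at B3LYP-D3(BJ)/def2-SVP, in electronic energy, raises the barrier, counted from the separated molecules, by 1.4 kcal/mol.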